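When this boron compound meets this aldehyde, does the pair of atoms at boron or the pair at carbon bind ahead of the other? The step as drawn is `C1CO[B:1]([CH2:2][C:5]#[CH:3])O1.COC(=O)OC[CH:4]=[O:7]>>COC(=O)OC[C@@H:4]([CH:3]=[C:5]=[CH2:2])[O:7][B:1]1OCCO1`. As drawn, from left to right, this step is a propargylboration of an aldehyde, in which the far end of the triple bond takes the carbonyl carbon over a ring of six. Partner A is `[CH:3]#[C:5][CH2:2][B:1]1OCCO1`, which bears B1, C2, C3 and C5, and partner B is `COC(=O)OC[CH:4]=[O:7]`, which bears C4 and O7.

In partner A, B1 sits in a five-membered ring with two oxygens and two carbons, and it carries the methylene carbon C2; C2 is joined to C5, and the triple bond runs from C5 to the terminal carbon C3. In partner B, C4 is the aldehyde carbon, double-bonded to O7, and its other carbon neighbour is a methylene that bears the methyl carbonate group. Reading across to the product, two bonds must form, C3-C4 and B1-O7, and one must break, C2-B1. C5-C2 gains double-bond character, C3-C5 drops from a triple to a double bond and O7-C4 drops to a single bond. Boron therefore ends on oxygen, and the allene unit is bonded to C4 through C3.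

How long are the three bonds at the saddle point, how far has each travelled, and does any intermediate interrupt the path? The path runs in one stage. The reacting atoms form a ring of six at the saddle point, which has a single imaginary frequency of 278i cm-1. Its optimised structure has C3-C4 at 2.21 Å and B1-O7 at 1.55 Å and C2-B1 at 1.73 Å at the transition state. For the breaking bond, the starting point is C2-B1 at 1.58 Å at the reactant end of the path. By bond order is meant the Wiberg bond order in the IAO basis, by charge the IAO charge, at B3LYP-D3(BJ)/def2-SVP. On that measure, B1-O7 has covered 61% of the way to its product bond order at the transition state, C3-C4 has covered 29% of the way to its product bond order, and C2-B1 has covered 28% of the way to its product bond order. Set side by side, at the transition state, B1-O7 is further along than C3-C4, and at the transition state, C2-B1 is less advanced than B1-O7. As for the sequence, along the path C2-B1 lags behind B1-O7. Where does the saddle point lie between the two ends? On average the three forming and breaking bonds stand at 39% of their change in bond order at the transition state, and this is an early transition state.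

Which way does charge move between the partners? Partner B has given up 0.11 e of charge at the transition state, and partner A has taken up 0.11 e of charge at the transition state. At the oxygen that boron receives, the calculation has a charge of -0.39 e on O7 at the reactant end of the path and a charge of -0.31 e on O7 at the transition state.

Only now the energy: how high is the climb, and where does the step end? Here the level is ωB97M-V/def2-TZVP//B3LYP-D3(BJ)/def2-SVP in the gas phase, energies are told in electronic energy and a barrier is measured from the separated molecules, save where something else is named. The calculation gives a 3.9 kcal/mol barrier in electronic energy above the separated molecules at ωB97M-V/def2-TZVP//B3LYP-D3(BJ)/def2-SVP in the gas phase. The step closes with a reaction energy that comes to -46.8 kcal/mol in electronic energy between the separate, relaxed molecules of the two sides at ωB97M-V/def2-TZVP//B3LYP-D3(BJ)/def2-SVP in the gas phase.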